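The bonds to be made and broken are read off `CCC/[C:2](=[CH:7]/[CH-:1][N+:10]#[C:5]C)[CH3:9]>>CCC[C:2](/[CH:7]=[CH:1]\[N:10]=[CH:5]\C)=[CH2:9]`: H9-C9 breaks and H9-C5 forms.

As drawn, from left to right, this step is a [1,6] shift of hydrogen from a methyl group, cis to the dipole on the far carbon of the vinyl group, to the nitrile carbon of a C-vinyl nitrile ylide, giving a 2-azatriene.

What stands around the reacting atoms? C9 is the methyl carbon on C2, and C2 also carries the propyl group. C2 is double-bonded to C7, and C7 is joined to C1. C1 bears the formal negative charge and is joined to N10, which bears the formal positive charge. N10 is triple-bonded to C5, and C5 holds another methyl group. H9 has to travel from one end of this chain to the other.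

The chain has to reorganise in the same step. In the drawn product no formal charge remains, C9-C2 rises to a double bond, C7-C1 rises to a double bond, C2-C7 drops to a single bond, and N10-C5 drops to a double bond.

How long are the two bonds to H9 at the transition state? H9-C5 at the transition state, 1.44 Å, is longer than H9-C9, 1.30 Å. The two ends of the path have H9-C9 measuring 1.11 Å at the reactant end of the path and H9-C5 measuring 1.11 Å at the product end of the path.

How far has each of these bonds come? Bond order is the next gauge. Charges are IAO charges and bond orders are Wiberg bond orders in the IAO basis, at B3LYP-D3(BJ)/def2-SVP. H9-C5 has made 42% of its change in bond order at the transition state, and H9-C9 has made 43% of its change in bond order. H9-C9 and H9-C5 are about equally far along at the transition state.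

Where between reactant and product does the structure lie? The saddle point is central.

And what has happened along the chain at that point? The optimised structure has a C9-C2 bond order of 1.25 at the transition state, with a C7-C1 bond order of 1.32 and a C2-C7 bond order of 1.51. Next to C1 stands an N10-C1 bond order of 1.41.

How many stages does the path take? Along the path the bonds change in one stage.

Does H9 carry charge with it on the way across? The hydrogen has a charge of 0.13 e on H9 at the reactant end of the path and a charge of 0.12 e on H9 at the transition state. The carbon that receives it, C5, has a charge of -0.05 e on C5 at the reactant end of the path and a charge of 0.03 e on C5 at the transition state.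

How high is the climb to this structure? Unless something else is named, an energy here is an electronic energy at ωB97M-V/def2-TZVP on geometries from B3LYP-D3(BJ)/def2-SVP in the gas phase and a barrier is counted from the minimum at the reactant end of the path. The calculation gives a barrier of 13.8 kcal/mol at ωB97M-V/def2-TZVP//B3LYP-D3(BJ)/def2-SVP in the gas phase, in electronic energy, above the minimum at the reactant end of the path.

Where does the step end? Computed, it ends with a reaction energy of -23.0 kcal/mol at ωB97M-V/def2-TZVP//B3LYP-D3(BJ)/def2-SVP in the gas phase, in electronic energy, between the minima at the two ends of the path.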